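`C=[C:12](/[N:13]=[N:2]/N)[CH:4](C)[NH2:5]>>[H]/[N:5]=[CH:4]\C.C=[C:12]=[N:13][NH:2]N` is the first reaction, and `C[C:7](=O)[C@H:9](C)[C:6](=O)[NH2:1]>>C[CH:9]=[C:6]=O.C[C:7](=O)[NH2:1]` is the second reaction. Each drawing carries labels on the heavy atoms whose bonds change. Each starts from a single open-chain molecule and ends with two fragments.

The first reaction starts from `C=[C:12](/[N:13]=[N:2]/N)[CH:4](C)[NH2:5]`. I read it from the middle outwards. C12 is an alkene carbon, double-bonded to an unlabelled terminal methylene group, and it carries two further substituents. One is N13, the start of a chain of three nitrogens. In that chain N13 is double-bonded to N2, and N2 carries a terminal amino group, so the chain is a triazene. The other substituent is C4, a saturated carbon that holds a methyl group, one hydrogen and the amine nitrogen N5. N5 has two hydrogens, and one of them is named H5. Counting the bonds to hydrogen off the drawing gives ten: two on the methylene group, two on the triazene's amino end, one on C4, three on the methyl group and two on N5.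

Now follow the atoms round: H5, N5, C4, C12, N13, N2, and on to H5 again. At the transition state the reacting atoms form a ring of six atoms. N2-H5 forms, N5-H5 breaks and C4-C12 breaks, which is one bond that forms and two that break. The hydrogen leaves the amine nitrogen and lands on the second nitrogen of the triazene chain, and the carbon skeleton parts between the amine-bearing carbon and the alkene carbon. The bonds in between shift along the ring. C4-N5 rises to a double bond, C12-N13 rises to a double bond, and N13-N2 drops to a single bond. One fragment is `[H]/[N:5]=[CH:4]\C`, an imine of two carbons in which N5 keeps its other hydrogen. The other fragment is `C=[C:12]=[N:13][NH:2]N`. There the methylene carbon, C12 and N13 stand in two cumulated double bonds, a ketenimine, and N13 carries a hydrazine end in which N2 now holds the former H5 next to the old amino group. The nitrogen-nitrogen double bond of the starting molecule is gone, and two carbon-nitrogen double bonds are new.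

Each barrier is counted from the minimum at the reactant end of the path; all stand at ωB97M-V/def2-TZVP on geometries from B3LYP-D3(BJ)/def2-SVP in the gas phase. Zero-point and thermal terms come from a frequency calculation at B3LYP-D3(BJ)/def2-SVP, at 298.15 K. For the first reaction, in kcal/mol: 63.3 in electronic energy, 58.5 with zero-point energy, 58.6 as an enthalpy, 58.4 as a free energy (harmonic, 1 atm), 58.4 as a free energy (low modes after Grimme, 1 M).

The second reaction starts from `C[C:7](=O)[C@H:9](C)[C:6](=O)[NH2:1]`. Here the middle atom is C9, a saturated carbon with a methyl group and one hydrogen, flanked by two carbonyl groups. On one side sits C7, the carbonyl carbon of an acetyl group, with its own methyl group. On the other side sits C6, the carbonyl carbon of a primary amide, bonded to the amino nitrogen N1. The molecule is a keto amide with both carbonyl carbons on the same carbon atom. Counting the bonds to hydrogen off the drawing gives nine: three on each of the two methyl groups, one on C9 and two on N1.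

The named atoms are N1, C6, C9 and C7, and at the transition state the reacting atoms form a ring of four atoms. C7-N1 forms, C9-C7 breaks and C6-N1 breaks, again one bond that forms and two that break. The amino group, with both of its hydrogens still on it, crosses from the amide carbonyl carbon to the ketone carbonyl carbon, and the acetyl group lets go of the middle carbon. C9-C6 rises to a double bond. The fragments are `C[CH:9]=[C:6]=O`, methylketene, in which C9, C6 and the oxygen stand in cumulated double bonds, and `C[C:7](=O)[NH2:1]`, acetamide, in which the old acetyl carbon C7 now bears N1. An amide is there at the start and at the end, but on a different carbonyl carbon.

For the second reaction, in kcal/mol: 61.6 in electronic energy, 59.9 with zero-point energy, 59.7 as an enthalpy, 60.8 as a free energy (harmonic, 1 atm), 60.1 as a free energy (low modes after Grimme, 1 M). From 1 atm to 1 M neither free-energy barrier moves: in each reaction one species becomes one saddle point. The low modes' treatment after Grimme moves the first reaction's barrier by about -0.1 and the second's by about -0.6 kcal/mol in the last step, apart from the standard state.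

Side by side, the drawings have several things in common. In each a carbon-carbon bond next to an unsaturated carbon breaks, a group crosses from one end of the reacting ring to the other, and one of the two fragments is a cumulene, a ketenimine in one case and a ketene in the other. They also part in several ways. The reacting ring has six atoms in one and four in the other. What crosses over is a lone hydrogen in the triazene and a whole amino group in the keto amide. The triazene holds four nitrogens and no oxygen, while the keto amide holds two oxygens and one nitrogen. Reading the changing bonds of the two drawings against each other, in the first reaction a hydrogen is among the atoms whose bonds form or break, in the second reaction none is; both start from one molecule and end as more than one.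

For the hydrogen shift in the triazene and the amino-group shift in the keto amide, the calculation finds that with zero-point energy the first reaction's barrier changes by -4.8 and the second reaction's by -1.7 kcal/mol: the lower step, by 3.1 kcal/mol, is the first reaction's. Bonds to hydrogen can be counted off both starting molecules, and the first reaction has ten modes above 2,500 cm-1 in the reactant and nine at the saddle point; the second has nine and nine; in both the first count equals the number of bonds to hydrogen atoms; N5-H5, the one bond to hydrogen that breaks in the first reaction, stands beside one such mode that is missing at its saddle point; the second reaction has no bond to hydrogen that breaks and keeps every such mode. Sorted into hydrogen stretches and the rest of each molecule's motions, the modes above 2,500 cm-1 move the first reaction's barrier by -5.4 and the second's by -0.3 kcal/mol: the first reaction's part is the lower by 5.1 kcal/mol; all other modes together move the first's by +0.6 and the second's by -1.4 kcal/mol. One hydrogen shift and one amino-group shift make up the pair: in this pair, as in 78 of 100 of its kind, the lower zero-point step is that of the reaction with a hydrogen among the atoms whose bonds form or break. The modes above 2,500 cm-1 are the stretches of the bonds to hydrogen; in the first reaction the hydrogen whose bond breaks has no such stretch at the saddle point, and that stretch's zero-point energy comes off the barrier. Next comes the triazene's hydrogen, which goes from one nitrogen to another: the first reaction's zero-point step, -4.8 kcal/mol, lies below the first tenth of the 276 reactions from one molecule, where a hydrogen goes from nitrogen to nitrogen: median -3.5, first and last tenth -4.4 and -2.5 kcal/mol. For the keto amide and its ring of four reacting atoms, among the 2,894 reactions from one molecule with no hydrogen among the atoms whose bonds form or break, whose changing bonds close a ring of four, the zero-point step has a median of -1.9 and its first and last tenth at -3.3 and -0.8 kcal/mol: the second reaction's, -1.7 kcal/mol, lies between these two tenths. Put the triazene's fragmentation beside the keto amide's again: in electronic energy the first reaction's barrier is the higher by 1.7 kcal/mol; in free energy (low modes after Grimme, 1 M) the second reaction's is, by 1.7 kcal/mol: the order has turned round.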